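The bonds to make and break in `Clc1ccc([C:10](=[CH2:5])/[CH:8]=[CH:9]\[CH:3]=[CH:7]/[CH3:2])cc1>>Clc1ccc(/[C:10]([CH3:5])=[CH:8]/[CH:9]=[CH:3]\[CH:7]=[CH2:2])cc1`: H2-C5 forms and H2-C2 breaks. So H2 leaves the methyl carbon C2 at one end of the carbon chain and lands on the methylene carbon C5 at the other end, and C10, the neighbour of C5, carries the ring with the chlorine. C10-C5, C9-C8 and C7-C3 each drop to a single bond. C8-C10, C3-C9 and C2-C7 each rise to a double bond.

As drawn, from left to right, this step is a [1,7]-sigmatropic hydrogen shift.

The saddle point and the minima on both sides were optimised at B3LYP-D3(BJ)/def2-SVP in gas phase; every other level here is a single point on those geometries. Open questions for these notes: how high is the barrier at each level, how far does it shift against the geometry's own level, and what does the reaction energy come to each time? Same routine for each level: barrier, reaction energy, shift.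

Energies are given in electronic energy at B3LYP-D3(BJ)/def2-SVP in the gas phase, unless something else is named, and a barrier is counted from the reactant at its lowest located minimum. Starting from the geometry's own level, the climb to the saddle point comes out as a barrier in electronic energy above the reactant at its lowest located minimum at B3LYP-D3(BJ)/def2-SVP in the gas phase that comes to 18.7 kcal/mol. For the step as a whole, the calculation has a reaction energy of -3.7 kcal/mol in electronic energy between the separate, relaxed molecules of the two sides at B3LYP-D3(BJ)/def2-SVP in the gas phase.

Now swap the basis set alone, which gives a barrier in electronic energy above the reactant at its lowest located minimum at B3LYP-D3(BJ)/def2-TZVP//B3LYP-D3(BJ)/def2-SVP in the gas phase that comes to 20.9 kcal/mol, alongside a reaction energy of -3.6 kcal/mol in electronic energy between the separate, relaxed molecules of the two sides at B3LYP-D3(BJ)/def2-TZVP//B3LYP-D3(BJ)/def2-SVP in the gas phase. In electronic energy in the gas phase, the change from B3LYP-D3(BJ)/def2-SVP to B3LYP-D3(BJ)/def2-TZVP//B3LYP-D3(BJ)/def2-SVP raises the barrier, counted from the reactant at its lowest located minimum, by 2.1 kcal/mol.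

Then comes a barrier in electronic energy above the reactant at its lowest located minimum at B3LYP/6-31G(d)//B3LYP-D3(BJ)/def2-SVP in the gas phase that comes to 21.0 kcal/mol, paired with a reaction energy of -5.0 kcal/mol in electronic energy between the separate, relaxed molecules of the two sides at B3LYP/6-31G(d)//B3LYP-D3(BJ)/def2-SVP in the gas phase. In electronic energy in the gas phase, the change from B3LYP-D3(BJ)/def2-SVP to B3LYP/6-31G(d)//B3LYP-D3(BJ)/def2-SVP raises the barrier, counted from the reactant at its lowest located minimum, by 2.2 kcal/mol.

A different functional on the geometry's own basis set yields a barrier in electronic energy above the reactant at its lowest located minimum at ωB97X-D/def2-SVP//B3LYP-D3(BJ)/def2-SVP in the gas phase that comes to 21.3 kcal/mol, beside a reaction energy of -2.3 kcal/mol in electronic energy between the separate, relaxed molecules of the two sides at ωB97X-D/def2-SVP//B3LYP-D3(BJ)/def2-SVP in the gas phase. In electronic energy in the gas phase, the change from B3LYP-D3(BJ)/def2-SVP to ωB97X-D/def2-SVP//B3LYP-D3(BJ)/def2-SVP raises the barrier, counted from the reactant at its lowest located minimum, by 2.6 kcal/mol.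

That functional on yet another basis set yields a barrier in electronic energy above the reactant at its lowest located minimum at ωB97X-D/6-311+G(d,p)//B3LYP-D3(BJ)/def2-SVP in the gas phase that comes to 23.1 kcal/mol, beside a reaction energy of -1.9 kcal/mol in electronic energy between the separate, relaxed molecules of the two sides at ωB97X-D/6-311+G(d,p)//B3LYP-D3(BJ)/def2-SVP in the gas phase. In electronic energy in the gas phase, the change from B3LYP-D3(BJ)/def2-SVP to ωB97X-D/6-311+G(d,p)//B3LYP-D3(BJ)/def2-SVP raises the barrier, counted from the reactant at its lowest located minimum, by 4.3 kcal/mol.

One more functional, on the basis set of the opening single point, closes the round with a barrier in electronic energy above the reactant at its lowest located minimum at ωB97M-V/def2-TZVP//B3LYP-D3(BJ)/def2-SVP in the gas phase that comes to 25.5 kcal/mol, beside a reaction energy of -2.3 kcal/mol in electronic energy between the separate, relaxed molecules of the two sides at ωB97M-V/def2-TZVP//B3LYP-D3(BJ)/def2-SVP in the gas phase. In electronic energy in the gas phase, the change from B3LYP-D3(BJ)/def2-SVP to ωB97M-V/def2-TZVP//B3LYP-D3(BJ)/def2-SVP raises the barrier, counted from the reactant at its lowest located minimum, by 6.7 kcal/mol.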